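Notes to self on `[H]/[N:2]=[C:4](/[C:7](C)=O)[NH:6][OH:1]>>C[CH:7]=O.[NH+:2]#[C:4][NH:6][O-:1]`. Start with what is drawn. In `[H]/[N:2]=[C:4](/[C:7](C)=O)[NH:6][OH:1]` the central carbon C4 carries three things: the imine nitrogen N2, the acetyl carbon C7, and the nitrogen N6, which in turn bears the hydroxyl group made of O1 and H1. C7 is a ketone carbon with a methyl group on its other side.

The products are `C[CH:7]=O` and `[NH+:2]#[C:4][NH:6][O-:1]`. Reading across, C4-C7 breaks and releases the acetyl unit. O1-H1 breaks, and C7-H1 forms, so the hydroxyl hydrogen ends up as the aldehyde hydrogen. The fragment that stays behind is drawn with a negative charge on O1 and a positive charge on N2. C4-N2 rises to a triple bond as drawn. At the saddle point the reacting atoms form a ring of five atoms: H1, O1, N6, C4 and C7.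

The saddle point and the minima on both sides were optimised at B3LYP-D3(BJ)/def2-SVP. The other levels are single points on those geometries. Convention for everything below: unless something else is named, an energy here is an electronic energy at B3LYP-D3(BJ)/def2-SVP in the gas phase, and a barrier is counted from the minimum at the reactant end of the path.

Questions I want answered. How high is the barrier for this hydrogen transfer with carbon-carbon cleavage? What does a change of level do to that number? And what does the reaction energy look like at each level?

Shifts come ahead of the absolute values. With the same basis set kept, going from B3LYP-D3(BJ)/def2-SVP to B3LYP/def2-SVP//B3LYP-D3(BJ)/def2-SVP, in electronic energy in the gas phase, moves the barrier, counted from the minimum at the reactant end of the path, by 0.2 kcal/mol, which counts as about the same. For the remaining level, going from B3LYP-D3(BJ)/def2-SVP to ωB97M-V/def2-TZVP//B3LYP-D3(BJ)/def2-SVP, in electronic energy in the gas phase, raises the barrier, counted from the minimum at the reactant end of the path, by 5.5 kcal/mol.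

Now the barriers themselves, same order of levels: on the geometries optimised at B3LYP-D3(BJ)/def2-SVP, the saddle point's and those of the minima on both sides, the barrier in electronic energy above the minimum at the reactant end of the path in the gas phase comes to 73.5 kcal/mol at B3LYP-D3(BJ)/def2-SVP, 73.7 kcal/mol at B3LYP/def2-SVP and 79.0 kcal/mol at ωB97M-V/def2-TZVP.

Reaction energies, kept apart from the barriers. The geometry's own level yields a 48.0 kcal/mol reaction energy in electronic energy between the minima at the two ends of the path at B3LYP-D3(BJ)/def2-SVP in the gas phase. Next in the order stands a 47.3 kcal/mol reaction energy in electronic energy between the minima at the two ends of the path at B3LYP/def2-SVP//B3LYP-D3(BJ)/def2-SVP in the gas phase. The third entry is a 50.2 kcal/mol reaction energy in electronic energy between the minima at the two ends of the path at ωB97M-V/def2-TZVP//B3LYP-D3(BJ)/def2-SVP in the gas phase.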